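In `C[C:7](=O)[OH:6].C=[C:9]=[CH:4]C>>C=[C:9]([C:7](C)=O)[C@@H:4](C)[OH:6]` the bonds to be made are C7-C9 and O6-C4, and the bond to be broken is C7-O6. A carbon-carbon bond forms, a carbon-oxygen bond forms, a carbon-oxygen bond breaks and a carbon-carbon double bond becomes a single bond: this step and the other members of its class, steps that start from two molecules, taken from a public data set and computed anew, share this pattern of bonds. The sorting looks at the changing bonds and at which of them share an atom, at nothing beyond in the molecules; the members hold up to 10 non-hydrogen atoms. One reactant is acetic acid: C7 is its carboxyl carbon, bonded to a methyl group, to a carbonyl oxygen and to the hydroxyl oxygen O6, which carries the acid's hydrogen. The other reactant is an allene of four carbons, built from a terminal methylene carbon, the central carbon C9, double-bonded on both sides, and C4, which bears one hydrogen and a methyl group. C4-C9 is one of its two double bonds; the other joins C9 to the methylene carbon. The two atoms of the acid's C7-O6 bond are taken up by the adjacent allene atoms: C7 by C9, O6 by C4. C4-C9 drops to a single bond. At the saddle point the reacting atoms C7, O6, C4 and C9 form a ring of four atoms. The product is a ketone and an alcohol in one molecule: C9 now bears an acetyl group built on C7, and C4 now bears a hydroxyl group in addition to its hydrogen and methyl group, which makes it a stereocentre, drawn in one configuration. One level throughout, B3LYP-D3(BJ)/def2-SVP, geometries and harmonic frequencies included; 298.15 K, ideal gases at 1 atm each; in this class two molecules meet at the saddle point; each barrier is taken from the separated molecules. To reach a free energy of activation the electronic barrier is corrected for zero-point energy, for thermal enthalpy and, through minus the temperature times its change, for entropy. This step's barrier: 53.9 kcal/mol in electronic energy, 67.0 kcal/mol in free energy; the correction is +13.1 kcal/mol. At the saddle point the two partners travel and tumble as one body; the free motion that is lost shows in the entropy term, +13.7 kcal/mol by itself. Counted over 170 of the class's steps, the correction has a median of +12.6 kcal/mol; the middle four fifths reach from +9.8 kcal/mol to +14.2 kcal/mol; the step told here lies inside that range. The rule to carry over: electronic barrier plus 12.6 kcal/mol gives the barrier in free energy, within 2.8 kcal/mol for at least four in five counted steps. 53.9 kcal/mol plus 12.6 kcal/mol makes 66.5 kcal/mol; computed: 67.0 kcal/mol; the gap, 0.5 kcal/mol, lies inside the margin.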